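Look at the drawing before anything else. Here is the cyclopentyl member: `C1CCC(/[CH:2]=[CH:8]\[CH2:4][O:6][C:3]#[N:5])C1>>C1CCC([C@@H:2]([N:5]=[C:3]=[O:6])[CH:8]=[CH2:4])C1`. And here is the (trimethylsilyl)methyl member: `C[Si](C)(C)C/[CH:2]=[CH:8]\[CH2:4][O:6][C:3]#[N:5]>>C[Si](C)(C)C[C@H:2]([CH:8]=[CH2:4])[N:5]=[C:3]=[O:6]`. What sits at the reacting atoms? In both, O6 carries a cyano group and is bonded to the methylene carbon C4. C4 is bonded to C8, and C8 is double-bonded to C2. Now follow the drawn change: O6-C4 breaks and N5-C2 forms, and the reacting atoms make a ring of six atoms at the transition state. Along the chain, C4-C8 rises to a double bond and C8-C2 drops to a single bond; in the cyanate group, O6-C3 rises to a double bond and C3-N5 drops from a triple to a double bond.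

Where is the one change? It stands on C2 itself, the atom that gains the new bond. One member has a cyclopentyl ring there, and the other has a (trimethylsilyl)methyl group.

What would you expect from that? The forecaster pictured positive character on the allyl part at the transition state, concentrated at C2. It reasoned that the departing cyanate would carry negative character. Anything that helps C2 bear that charge should help the step. The forecaster expected the carbon-silicon bond to donate into C2. It thought the cyclopentyl ring would offer only a weaker kind of donation. The branched ring carbon should also get in the way of the arriving N5, while the unbranched methylene should leave N5 room. The forecaster concluded that the (trimethylsilyl)methyl member would have the lower barrier, and it guessed a size for the gap.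

The level is ωB97M-V/def2-TZVP//B3LYP-D3(BJ)/def2-SVP in the gas phase and the energies are given in electronic energy, unless something else is named; a barrier is counted from the reactant at its lowest located minimum. On the direction: the blind forecast that the (trimethylsilyl)methyl member would have the lower barrier holds: the barrier in electronic energy above the reactant at its lowest located minimum at ωB97M-V/def2-TZVP//B3LYP-D3(BJ)/def2-SVP in the gas phase for the (trimethylsilyl)methyl member, 17.4 kcal/mol, is lower than that for the cyclopentyl member, 19.0 kcal/mol. The blind forecast of 2.0 kcal/mol for the gap by which the (trimethylsilyl)methyl member would lie below the other, both barriers taken in electronic energy above the reactant at its lowest located minimum at ωB97M-V/def2-TZVP//B3LYP-D3(BJ)/def2-SVP in the gas phase, came out 0.4 kcal/mol too large, which counts as a hit. What does the one change do to the barrier? The barrier in electronic energy above the reactant at its lowest located minimum at ωB97M-V/def2-TZVP//B3LYP-D3(BJ)/def2-SVP in the gas phase of the (trimethylsilyl)methyl member lies 1.6 kcal/mol below that of the cyclopentyl member.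

Now go to the two transition states. The bond orders are of Wiberg's kind, in the IAO basis, at B3LYP-D3(BJ)/def2-SVP. The group stands on C2, at one end of N5-C2. The other bond to watch is O6-C4. How far has each one come? The two members are about the same in the mean share of their change in bond order that the two forming and breaking bonds have made, the share of its change in bond order that N5-C2 has made, the share of its change in bond order that O6-C4 has made and the synchronicity, all at the transition state. Within the cyclopentyl member, O6-C4 is further along than N5-C2 at the transition state of the cyclopentyl member. Turn to the other member, and O6-C4 is further along than N5-C2 at the transition state of the (trimethylsilyl)methyl member. Where on the path do these saddle points stand? The transition state is early in both members.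

Where does the step end? The reaction energy in electronic energy between the reactant and the product, each at its lowest located minimum at ωB97M-V/def2-TZVP//B3LYP-D3(BJ)/def2-SVP in the gas phase for the (trimethylsilyl)methyl member, -24.6 kcal/mol, is higher than that for the cyclopentyl member, -27.0 kcal/mol.

One comparison remains, for you to set beside the gap you have already seen: the barrier in electronic energy above the reactant at its lowest located minimum at B3LYP-D3(BJ)/def2-SVP in the gas phase for the cyclopentyl member, 15.0 kcal/mol, and that for the (trimethylsilyl)methyl member, 14.4 kcal/mol, are about the same.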